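What the forecaster could see was the reactant `[H]/N=C(/C)OC=O`, the two products `CC#N` and `O=CO`, and the list of bonds that change. What it could not see was any energy, any length or any bond order of the calculation. In labelled form the step is `C/[C:3](=[N:4]/[H])[O:1][CH:7]=[O:6]>>C[C:3]#[N:4].[OH:6][CH:7]=[O:1]`.

The drawn structures already fix the outline. H4 sits on the imine nitrogen N4, and the formyl group hangs on C3 through O1. N4-H4 breaks, O6-H4 forms, and C3-O1 breaks. The atoms H4, N4, C3, O1, C7 and O6 close a ring of six atoms at the transition state. The carbon-nitrogen bond C3-N4 rises to a triple bond. O1, drawn as the bridging oxygen of the reactant, is drawn as the carbonyl oxygen of the acid, and O6 carries the hydrogen.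

On the barrier, the forecaster reasoned that a cyclic hydrogen transfer coupled to the cleavage of a bond between heavy atoms should be costly. It thought that the hydrogen would have to travel while the carbon-oxygen bond was still only partly broken. Against this the forecaster argued that the formation of a nitrile and a carboxylic acid should help, and that the formyl oxygen should accept the hydrogen reasonably well. The methyl group on C3 was expected to matter only slightly.

On the geometry, the forecaster held that the carbon-oxygen bond should be considerably stretched at the saddle point, since the leaving fragment would have to depart for the nitrogen to take on triple-bond character. The hydrogen was expected to stand roughly midway between nitrogen and oxygen, so the bond from nitrogen to hydrogen should be clearly stretched. From these two views the forecaster concluded that the transition state would be central.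

The calculation locates a saddle point with a single imaginary frequency of 993i cm-1, and the path runs in one stage. The two breaking bonds start from N4-H4 measuring 1.02 Å at the reactant end of the path and C3-O1 measuring 1.42 Å. The geometry of the saddle point shows 1.32 Å for O6-H4 and 1.19 Å for N4-H4 and 1.92 Å for C3-O1 at the transition state. As for the motion along the imaginary mode, O6-H4 makes up 57% of the stretching of the three forming and breaking bonds in the imaginary mode, and C3-O1 makes up 4% of the stretching of the three forming and breaking bonds in the imaginary mode.

How far each bond has gone calls for a definition: by bond order is meant the Wiberg bond order in the IAO basis, by charge the IAO charge, at B3LYP-D3(BJ)/def2-SVP. On that scale C3-O1 stands at 61% of its change in bond order at the transition state, while N4-H4 stands at 43% of its change in bond order. For the hydrogen transfer itself, N4-H4 and O6-H4 are about equally far along at the transition state. Across the set, the three forming and breaking bonds have made 49% of their change in bond order on average at the transition state. The formate part of the ring shows an O1-C7 bond order of 1.45 and a C7-O6 bond order of 1.49. The departing oxygen carries a charge of -0.34 e on O1 at the reactant end of the path and a charge of -0.47 e on O1 at the transition state.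

The energies need their convention: the level is ωB97M-V/def2-TZVP//B3LYP-D3(BJ)/def2-SVP in the gas phase and the energies are given in electronic energy, unless something else is named; a barrier is counted from the minimum at the reactant end of the path. The calculation gives a 22.9 kcal/mol barrier in electronic energy above the minimum at the reactant end of the path at ωB97M-V/def2-TZVP//B3LYP-D3(BJ)/def2-SVP in the gas phase. For the step as a whole it gives a reaction energy of -6.4 kcal/mol in electronic energy between the minima at the two ends of the path at ωB97M-V/def2-TZVP//B3LYP-D3(BJ)/def2-SVP in the gas phase.

The verdicts can now be taken item by item. On the bond from nitrogen to hydrogen: the blind forecast of 1.30 Å for N4-H4 at the transition state came out 0.11 Å too long, which counts as a hit. On the carbon-oxygen bond: the forecast of 1.95 Å for C3-O1 came out 0.03 Å too long, which counts as a hit. On the place of the saddle point along the path: the blind forecast that the transition state would be central holds: this is a central transition state. On the energy: the blind forecast of 36.0 kcal/mol for the barrier in electronic energy above the minimum at the reactant end of the path at ωB97M-V/def2-TZVP//B3LYP-D3(BJ)/def2-SVP in the gas phase came out 13.1 kcal/mol too high.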